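The frontier orbital energies open this step, and they call for names for the two molecules: partner A is `COC(=O)[C:4]#[N+:1][S-:6]`, which bears N1, C4 and S6, and partner B is `CC(C)N(C)[C:2]#[N:7]`, which bears C2 and N7. Partner A brings the HOMO of partner A at -6.5 eV at B3LYP-D3(BJ)/def2-SVP and the LUMO of partner A at -2.4 eV at B3LYP-D3(BJ)/def2-SVP. Partner B brings the HOMO of partner B at -6.5 eV at B3LYP-D3(BJ)/def2-SVP and the LUMO of partner B at 0.9 eV at B3LYP-D3(BJ)/def2-SVP. Which filled orbital stands closer to the empty orbital of the other molecule? The gap from the HOMO of partner A to the LUMO of partner B at B3LYP-D3(BJ)/def2-SVP, 7.4 eV, is larger than the gap from the HOMO of partner B to the LUMO of partner A at B3LYP-D3(BJ)/def2-SVP, 4.1 eV.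

What has to change in the structures? The step as drawn is `COC(=O)[C:4]#[N+:1][S-:6].CC(C)N(C)[C:2]#[N:7]>>COC(=O)[c:4]1[n:1][s:6][c:2](N(C)C(C)C)[n:7]1`. As drawn, from left to right, this step is a 1,3-dipolar cycloaddition of a nitrile sulfide to a cyano group.

The product holds a five-membered ring. Two bonds must form to close it, C4-N7 and S6-C2. C4 carries the ester group, and C2 carries the nitrogen with its methyl and isopropyl groups. C4-N1 and N7-C2 are drawn as triple bonds in the partners and stand inside the ring of the product. Do the two new bonds grow in a single stage, and which of them moves ahead?

How long are the new bonds when the system crosses the saddle? The optimised structure has lengths of 1.92 Å for C4-N7 and 3.15 Å for S6-C2 at the transition state.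

How far has each bond come? The bond orders are of Wiberg's kind, in the IAO basis and the charges are IAO charges, at B3LYP-D3(BJ)/def2-SVP. The structure shows a C4-N7 bond order of 0.38 at the transition state and an S6-C2 bond order of 0.10, and the old multiple bonds stand at a C4-N1 bond order of 2.11 and an N7-C2 bond order of 2.49. C4-N7 stands at 30% of its change in bond order, and S6-C2 stands at 9% of its change in bond order.

What is the sequence along the whole path? Along the path C4-N7 changes before S6-C2. Along the path the bonds change in one stage, and the transition state is early.

Which partner gives electrons on the way up? On partner B, N7 has a charge of -0.35 e on N7 at the reactant end of the path and a charge of -0.26 e on N7 at the transition state. On partner A, S6 has a charge of -0.06 e on S6 at the reactant end of the path and a charge of -0.13 e on S6 at the transition state.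

What do the new bonds look like once the ring is closed? The ring has a C4-N7 distance of 1.36 Å at the product end of the path and an S6-C2 distance of 1.78 Å.

How high is the pass, and where does the step end? Energies are given in electronic energy at ωB97M-V/def2-TZVP//B3LYP-D3(BJ)/def2-SVP in the gas phase and a barrier is counted from the complex of the two partners, unless something else is named. The calculation arrives at a barrier of 15.2 kcal/mol above the complex of the two partners, in electronic energy at ωB97M-V/def2-TZVP//B3LYP-D3(BJ)/def2-SVP in the gas phase. The finished ring comes with a reaction energy of -57.1 kcal/mol between the minima at the two ends of the path, in electronic energy at ωB97M-V/def2-TZVP//B3LYP-D3(BJ)/def2-SVP in the gas phase.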